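Notes to self on this step. Reading the drawn reaction, `N=[C:9]=[CH2:4].[H]/N=C(\C)[CH:2](C)[NH2:5]>>[H]/N=[CH:9]/[CH3:4].[H]/N=C(C)/[C:2](C)=[N:5]\[H]`, for what sits on the reacting atoms: C2 carries a methyl group, the hydrogen H2 and the amino nitrogen N5, and its neighbour is an imine carbon with a methyl group of its own. N5 holds two hydrogens, one of them H5. In the other molecule, C9 is the middle carbon of a three-atom chain, with a double bond to a terminal nitrogen on one side and a double bond to the methylene end C4 on the other. C9 holds no hydrogen as drawn.

Now the bookkeeping. C9-H2 and C4-H5 form, while C2-H2 and N5-H5 break. C2-N5 rises to a double bond and C4-C9 drops to a single bond. So the amine end becomes a second imine unit, and the other molecule leaves as an imine with a methyl group at C4. At the saddle point the reacting atoms form a ring of six atoms.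

The saddle point and the minima on both sides were optimised at B3LYP-D3(BJ)/def2-SVP, and every other level here is a single point on those geometries. Two things are open. What does each other level do to the barrier of this one step? And how high is the barrier at each of them?

Barriers are counted from the separated molecules; unless something else is named they are given in electronic energy, in the gas phase, at B3LYP-D3(BJ)/def2-SVP.

Start on the same basis set: set against B3LYP-D3(BJ)/def2-SVP, B3LYP/def2-SVP//B3LYP-D3(BJ)/def2-SVP raises the barrier, counted from the separated molecules, by 5.7 kcal/mol, both in electronic energy in the gas phase. Now a different functional and a different basis set at once: set against B3LYP-D3(BJ)/def2-SVP, M06-2X/def2-TZVP//B3LYP-D3(BJ)/def2-SVP raises the barrier, counted from the separated molecules, by 12.2 kcal/mol, both in electronic energy in the gas phase. Keep that basis set and take one further functional: set against B3LYP-D3(BJ)/def2-SVP, ωB97M-V/def2-TZVP//B3LYP-D3(BJ)/def2-SVP raises the barrier, counted from the separated molecules, by 11.6 kcal/mol, both in electronic energy in the gas phase.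

How high is the barrier itself, level by level? With the saddle point and the minima on both sides kept as optimised at B3LYP-D3(BJ)/def2-SVP, the barrier in electronic energy above the separated molecules in the gas phase comes to 36.7 kcal/mol at B3LYP-D3(BJ)/def2-SVP, 42.4 kcal/mol at B3LYP/def2-SVP, 48.9 kcal/mol at M06-2X/def2-TZVP and 48.3 kcal/mol at ωB97M-V/def2-TZVP.

What about the two ends of the step, the starting molecules against the product molecules? The geometry's own level has a reaction energy in electronic energy between the separate, relaxed molecules of the two sides at B3LYP-D3(BJ)/def2-SVP in the gas phase that comes to -13.4 kcal/mol. Next comes a reaction energy in electronic energy between the separate, relaxed molecules of the two sides at B3LYP/def2-SVP//B3LYP-D3(BJ)/def2-SVP in the gas phase that comes to -13.8 kcal/mol. The third entry is a reaction energy in electronic energy between the separate, relaxed molecules of the two sides at M06-2X/def2-TZVP//B3LYP-D3(BJ)/def2-SVP in the gas phase that comes to -10.9 kcal/mol. The last entry is a reaction energy in electronic energy between the separate, relaxed molecules of the two sides at ωB97M-V/def2-TZVP//B3LYP-D3(BJ)/def2-SVP in the gas phase that comes to -12.3 kcal/mol.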